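In the ketene `O=[C:5]=[C:9](Cl)Cl`, C5 carries the oxygen atom and C9 carries two chlorine atoms. In the alkyne `CC(C)(C(=O)C(F)(F)F)[C:2]#[CH:6]`, the terminal carbon C6 carries one hydrogen atom, and the internal carbon C2 is bonded to a carbon atom that bears two methyl groups and a ketone carbonyl, which in turn bears a trifluoromethyl group. The reaction as drawn is `O=[C:5]=[C:9](Cl)Cl.CC(C)(C(=O)C(F)(F)F)[C:2]#[CH:6]>>CC(C)(C(=O)C(F)(F)F)[C:2]1=[CH:6][C:5](=O)[C:9]1(Cl)Cl`. As drawn, from left to right, this step is a [2+2] cycloaddition of a ketene with an alkyne to a cyclobutenone. The ketene contributes C5 and C9 to the new ring, and the alkyne contributes C2 and C6. C9-C2 forms between the chlorine-bearing carbon of the ketene and the substituted carbon of the alkyne. C5-C6 forms between the oxygen-bearing carbon of the ketene and the terminal carbon of the alkyne. C9-C5, a double bond in the ketene, drops to a single bond. C6-C2, a triple bond in the alkyne, is a double bond in the product. The product `CC(C)(C(=O)C(F)(F)F)[C:2]1=[CH:6][C:5](=O)[C:9]1(Cl)Cl` is a four-membered carbocycle. Its C9 is bonded to four atoms: the two chlorine atoms, C2 and C5. The product holds two carbonyl groups, one in the ring at C5 and one in the side chain on C2. The barriers told here are electronic energies, all at B3LYP-D3(BJ)/def2-SVP; a solvent model enters by single points alone, on the geometries optimised in the gas phase; as its zero a barrier has the separated molecules. In the gas phase this step's barrier is 8.2 kcal/mol; in a conductor-like polarizable continuum model of acetonitrile it is 5.5 kcal/mol, a shift of -2.7 kcal/mol with the change of medium. Among the steps counted for the class, 99 in all, the median shift of the barrier is -1.7 kcal/mol; eight of ten lie between -3.1 kcal/mol and -0.4 kcal/mol; this step, itself counted, lies within that span. With a further step of the class in view, the estimate of the barrier in the conductor-like model of acetonitrile is the value in the gas phase less 1.7 kcal/mol; the margin on that is 1.4 kcal/mol, the farthest that the span runs from its median; what the margin covers is the shift's spread among the counted steps, not a model's error; more than half of the median shift is margin here (1.4 kcal/mol of 1.7 kcal/mol): the direction carries to a further step, the size much less so. Carried out on this step, the rule gives 8.2 kcal/mol less 1.7 kcal/mol, that is 6.5 kcal/mol; the barrier computed in the conductor-like model of acetonitrile is 5.5 kcal/mol, and that leaves 1.0 kcal/mol, inside the margin; without the 1.7 kcal/mol of the rule the gap is 2.7 kcal/mol.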